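Start with the bonds, and keep the drawing in front of you: `FC(F)(F)[C:1]1=[CH:3][C@@H:5](c2ccccc2)[O:7]1>>FC(F)(F)[C:1](/[CH:3]=[CH:5]/c1ccccc1)=[O:7]`. O7-C5 breaks. O7-C1 rises to a double bond, C3-C5 rises to a double bond, and C1-C3 drops to a single bond. As drawn, from left to right, this step is a four-electron ring opening of a 2H-oxete.

What sits on these atoms? C1 carries the trifluoromethyl group, C5 carries the phenyl group, and C3 bears a hydrogen. The reactant is a four-membered ring, and the product is an open chain. So what do you need to ask? How far has O7-C5 stretched at the saddle point? Where do the other three bonds stand by then? How high is the climb, and where does the step end?

Take the length of the breaking bond. The path starts with an O7-C5 distance of 1.49 Å at the reactant end of the path and reaches an O7-C5 distance of 1.99 Å at the transition state. Now you need a measure of how far each bond has changed. Bond orders are Wiberg bond orders in the IAO basis and charges are IAO charges, at B3LYP-D3(BJ)/def2-SVP. At the saddle point the calculation has an O7-C5 bond order of 0.48 at the transition state, next to an O7-C1 bond order of 1.32. The remaining two bonds show a C3-C5 bond order of 1.15 and a C1-C3 bond order of 1.55. How far along is the bond that breaks? O7-C5 has covered 50% of the way to its product bond order. This is a central transition state. Along the path the bonds change in one stage.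

Which end of the breaking bond takes up charge? On the oxygen side you have O7 with a charge of -0.37 e at the reactant end of the path, then O7 with a charge of -0.43 e at the transition state. The carbon side has C5 with a charge of 0.11 e at the reactant end of the path, then C5 with a charge of 0.09 e at the transition state.

Now turn to the energies. Unless something else is named, an energy here is an electronic energy at ωB97X-D/def2-SVP on geometries from B3LYP-D3(BJ)/def2-SVP in the gas phase, and a barrier is counted from the reactant at its lowest located minimum. How high is the climb? The calculation gives a 20.7 kcal/mol barrier in electronic energy above the reactant at its lowest located minimum at ωB97X-D/def2-SVP//B3LYP-D3(BJ)/def2-SVP in the gas phase. And where does the step end? For that, you have a reaction energy in electronic energy between the separate, relaxed molecules of the two sides at ωB97X-D/def2-SVP//B3LYP-D3(BJ)/def2-SVP in the gas phase that comes to -28.3 kcal/mol.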